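The labels on `C[c:3]1[cH:5]o[c:9](O)[c:4]1N>>C[C:3]1=[C:4](N)[C:9]2(O)O[CH:5]21` mark the carbons whose bonds have to be made and broken: C3, C4, C5 and C9. The bonds that change in this step: a carbon-carbon bond forms, an aromatic carbon-carbon bond becomes a double bond, two aromatic carbon-carbon bonds become single bonds and two aromatic carbon-oxygen bonds become single bonds; the members of its class, steps that start from one molecule, drawn from a public data set and recomputed here, share this pattern. In the steps of one class the same bonds change and the same ones share an atom; the members have at most 10 non-hydrogen atoms.

The starting molecule is a furan, a five-membered ring that runs from C3 to C5, on to the oxygen, on to C9, on to C4 and back to C3. C3 carries a methyl group and C4 an amino group. C9 carries a hydroxyl group, and C5 carries a hydrogen. C5 and C9 are both bonded to the ring oxygen and, in the reactant, to nothing in common besides it. As drawn, C9 and C4 share a double bond, C3 and C5 share another, and C4-C3 is a single bond. The new bond is C9-C5, which forms across the ring. C9-C4 drops to a single bond, C3-C5 drops to a single bond, and C4-C3 rises to a double bond. The product has two fused rings that share C9-C5: a three-membered ring of C5, C9 and the oxygen, and a four-membered carbon ring of C3, C4, C9 and C5. C3 now bears its methyl group and the double bond to C4, which bears the amino group. C9 bears the hydroxyl group and the oxygen, and C5 bears the hydrogen and the oxygen.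

In this class one molecule passes through the saddle point; its barriers here are measured from the minimum at the reactant end of the path, at B3LYP-D3(BJ)/def2-SVP, on that level's own geometries and harmonic frequencies, the gas ideal at 1 atm, 298.15 K. A Gibbs free energy of activation adds to the electronic barrier the changes in zero-point energy, thermal enthalpy and, times minus the temperature, entropy. This step's barrier is 91.1 kcal/mol in electronic energy and 88.3 kcal/mol in free energy: a correction of -2.8 kcal/mol. -0.1 kcal/mol is the entropy term by itself: translation and nearly all rotation of the single molecule carry through to the saddle point unchanged. -2.7 kcal/mol is the median correction over 57 of the class's steps, and -3.5 kcal/mol to -1.8 kcal/mol holds four in five of them; the step told here lies inside that range. Taking 2.7 kcal/mol off the electronic barrier of each of these steps gave the one in free energy to within 0.9 kcal/mol in at least four cases in five: the margin to keep. Applied here the rule yields 88.4 kcal/mol, the calculation 88.3 kcal/mol; that leaves 0.1 kcal/mol, which is inside the margin.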